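Start with the drawing, and with the groups at the atoms that react: `N#C[C:9](=[CH2:1])[CH-:4][N+:7]#[C:8]C(F)(F)F>>N#C[C:9]1=[CH:4][N:7]=[C:8](C(F)(F)F)[CH2:1]1`. As drawn, from left to right, this step is a 1,5-electrocyclisation of a C-vinyl nitrile ylide.

What sits where on the left? C8, at one end of the reacting chain, carries the trifluoromethyl group and is joined to N7 by a triple bond. N7 bears the formal plus charge. Its neighbour C4 carries one hydrogen and the formal minus charge. C9 carries the cyano group and is bonded to C4 on one side; on the other side it has a double bond to C1, a methylene end with two hydrogens. And the molecule on the right? It is a five-membered ring with one nitrogen, and the cyano and trifluoromethyl groups stand on it as substituents. Which bond is new? C8-C1 forms, and you can see that this bond closes the ring. Which bonds are gone? No pair of atoms bonded on the left stands unbonded on the right. What do you find in the drawn bonds of the ring? C9-C1 drops to a single bond. C4-C9 rises to a double bond. N7 has a double bond to C8 on the right, where the left side shows a triple one. Both formal charges are gone from the drawing.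

Electronic energies in the gas phase are used throughout; a reaction energy is the difference between the reactant and the product, each at its lowest located minimum; the two levels differ in how the energy is computed, not in the structures: the geometries are those of B3LYP-D3(BJ)/def2-SVP. From M06-2X/def2-TZVP to ωB97M-V/def2-TZVP this step's reaction energy goes from -50.0 kcal/mol to -52.8 kcal/mol, a shift of -2.8 kcal/mol. Within the class, over 145 counted steps, the median shift is -3.9 kcal/mol and eight of ten fall between -4.3 kcal/mol and -3.1 kcal/mol; this step, one of those counted, lies over that span. With a further step of this class in hand, its reaction energy at M06-2X/def2-TZVP less 3.9 kcal/mol stands for the one at ωB97M-V/def2-TZVP, allowing 0.8 kcal/mol (how far that span reaches from its median); what the margin covers is the shift's spread among the counted steps, not the error of either level. Worked on this step, -50.0 kcal/mol less 3.9 kcal/mol makes -53.9 kcal/mol; at ωB97M-V/def2-TZVP the calculation gives -52.8 kcal/mol, 1.1 kcal/mol away, outside the margin; taken over unchanged, the value at M06-2X/def2-TZVP would lie 2.8 kcal/mol from the one at ωB97M-V/def2-TZVP.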